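`C[c:3]1nc[cH:8][n:7][n:4]1.C[C:6]#[C:1]Br`

Let's start with what you can read off the drawing. The six-membered ring carries a methyl group on C3, and C3 has N4 and a second ring nitrogen as its neighbours. C8 carries a hydrogen and sits next to N7, and N7 is bonded to N4. In the other molecule, C6 carries a methyl group and C1 carries the bromine. Here is the reaction as drawn: `C[c:3]1nc[cH:8][n:7][n:4]1.C[C:6]#[C:1]Br>>C[c:3]1nc[cH:8][c:1](Br)[c:6]1C.[N:7]#[N:4]`.

What has to change? C3-C6 forms, C8-C1 forms, C3-N4 breaks and N7-C8 breaks. N4 and N7 leave as dinitrogen. C3 is joined to C6 in the product, so the two methyl groups end up on neighbouring carbons, and the bromine stands on the carbon next to C8.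

The step drawn here, read from left to right, is a Diels-Alder reaction of a triazine or pyridazine with an alkyne in which dinitrogen leaves in the same kinetic step. From the saddle point the path followed at this level leads down to the aromatic ring and dinitrogen and passes the bicyclic adduct's geometry without stopping at a minimum.

So, how high is the climb to the saddle point? Does that number stay put when you change the kind of energy? And what happens when you change the starting point of the count?

Let's fix the convention: unless something else is named, an energy here is an electronic energy at ωB97M-V/def2-TZVP on geometries from B3LYP-D3(BJ)/def2-SVP in the gas phase, and a barrier is counted from the separated molecules. On that footing, the step faces a 26.1 kcal/mol barrier at ωB97M-V/def2-TZVP//B3LYP-D3(BJ)/def2-SVP in the gas phase, in electronic energy, above the separated molecules.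

Now walk through the kinds of energy. What does zero-point energy do? You get a 27.2 kcal/mol barrier at ωB97M-V/def2-TZVP//B3LYP-D3(BJ)/def2-SVP in the gas phase, in electronic energy with zero-point energy, above the separated molecules. Next comes enthalpy, with a 26.4 kcal/mol barrier at ωB97M-V/def2-TZVP//B3LYP-D3(BJ)/def2-SVP in the gas phase, in enthalpy, above the separated molecules. The step to free energy gives a 39.8 kcal/mol barrier at ωB97M-V/def2-TZVP//B3LYP-D3(BJ)/def2-SVP in the gas phase, in free energy (harmonic, 1 atm), above the separated molecules.

What about the soft vibrations? The treatment of low modes after Grimme places the entropy of each vibration between that of a harmonic oscillator and that of a free rotor, the softer the vibration the closer to the rotor, while zero-point energy and enthalpy stay harmonic. With that treatment you find a 40.0 kcal/mol barrier at ωB97M-V/def2-TZVP//B3LYP-D3(BJ)/def2-SVP in the gas phase, in free energy (low modes after Grimme, 1 atm), above the separated molecules. Change the standard state as well and you land on a 38.1 kcal/mol barrier at ωB97M-V/def2-TZVP//B3LYP-D3(BJ)/def2-SVP in the gas phase, in free energy (low modes after Grimme, 1 M), above the separated molecules. The harmonic treatment in that standard state gives a 38.0 kcal/mol barrier at ωB97M-V/def2-TZVP//B3LYP-D3(BJ)/def2-SVP in the gas phase, in free energy (harmonic, 1 M), above the separated molecules.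

Now for the zero. From where do you count? The two partners can also start from the complex that they form, and the calculation then has a 31.7 kcal/mol barrier at ωB97M-V/def2-TZVP//B3LYP-D3(BJ)/def2-SVP in the gas phase, in electronic energy, above the complex of the two partners. Keep that complex as your zero, go over to free energy, and you meet a 34.1 kcal/mol barrier at ωB97M-V/def2-TZVP//B3LYP-D3(BJ)/def2-SVP in the gas phase, in free energy (low modes after Grimme, 1 M), above the complex of the two partners.

Where does the step lead?

The step has a -99.7 kcal/mol reaction energy at ωB97M-V/def2-TZVP//B3LYP-D3(BJ)/def2-SVP in the gas phase, in electronic energy, between the minima at the two ends of the path.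

The path shows a -96.0 kcal/mol reaction energy at B3LYP-D3(BJ)/def2-SVP in the gas phase, in electronic energy, between the minima at the two ends of the path.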